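`N/[N:7]=[CH:11]\[C:13](N)=[CH:4]\O` and `C[C:6](C(N)[CH2:9][OH:1])=[O:8]` are my two starting structures, the first reaction's and then the second reaction's. I walk along the left one. An amino group sits on N7. N7 carries a double bond to C11. C11 holds one hydrogen and a single bond to C13. C13 carries a second amino group and a double bond to C4. C4 ends the chain with one hydrogen and a hydroxyl group. So I have a chain of four heavy atoms, N7, C11, C13 and C4, with two double bonds joined by a single bond. The end at N7 is a hydrazone. The end at C4 is an enol. I commit to that reading.

Now the other start. A methyl group sits on C6. C6 is a ketone carbon, double bonded to O8. Its other carbon neighbour bears an amino group and one hydrogen. That carbon is bonded to C9, so one carbon stands between C6 and C9. C9 holds H9, a further hydrogen and O1. O1 holds H1. This end of the chain is a primary alcohol.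

Where do they go? The chain with N7 ends up as `N[N:7]1[CH:11]=[C:13](N)[CH:4]1O`. I read the changes off the labels. C4-N7 forms. That closes a four-membered ring of N7, C11, C13 and C4. C13-C4 drops to a single bond. C13-C11 rises to a double bond. C11-N7 drops to a single bond. The ring keeps one double bond, C13-C11. C4 now has four single bonds: to its hydrogen, its hydroxyl oxygen, N7 and C13. N7 has three single bonds. One bond forms and none breaks. Every hydrogen keeps its atom. At the saddle point the reacting atoms form a ring of four atoms.

The chain with C6 ends up as `C[CH:6](C(N)[CH:9]=[O:1])[OH:8]`. Two bonds form, C6-H9 and O8-H1. Two bonds break, C9-H9 and O1-H1. C9-O1 rises to a double bond. C6-O8 drops to a single bond. So H9 has moved from C9 to C6, and H1 has moved from O1 to O8. The alcohol end is now an aldehyde. The ketone carbon is now a secondary alcohol carbon. The two oxygens have traded places in function. At the saddle point the reacting atoms form a ring of six atoms: C6, H9, C9, O1, H1 and O8. The chain of heavy atoms stays open, and neither drawing of this reaction holds a ring.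

Now I lay the two side by side. Each product holds exactly the atoms of its starting structure. Each drawing has a hydroxyl group and an amino group on both sides of the arrow. Each reaction shifts a double bond to a new place. The differences are plain too. The first reaction makes a new bond between two heavy atoms and ends in a ring. The second reaction moves two hydrogens between heavy atoms and ends in an open chain. The reacting atoms of the first reaction are three carbons and a nitrogen. Those of the second reaction are two carbons, two oxygens and two hydrogens. In the first reaction the hydrogens sit on the two amino groups, the hydroxyl group and the chain carbons. In the second reaction they sit on the methyl group, the amino group, the carbon that bears it, and the alcohol end.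

I hold the ring closure next to the hydrogen transfer and note that in the second reaction a hydrogen is among the atoms whose bonds form or break, in the first reaction none is; both start from one molecule and end as one; the two are paired because their electronic barriers lie within 5.0 kcal/mol, their heavy atoms within three, they share no molecule and are not of one class.

Back to the drawings: a four-membered ring appears in the first reaction, and two hydrogens change atoms in the second.

Each barrier is counted from the minimum at the reactant end of the path; all stand at ωB97M-V/def2-TZVP on geometries from B3LYP-D3(BJ)/def2-SVP in the gas phase. Zero-point and thermal terms come from a frequency calculation at B3LYP-D3(BJ)/def2-SVP, at 298.15 K.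

From electronic energy to free energy, the first reaction's barrier in kcal/mol reads 55.3 (electronic energy), 53.5 (zero-point energy added), 53.3 (enthalpy), 53.9 (free energy, harmonic, 1 atm), 53.9 (free energy, low modes after Grimme, 1 M). For the second reaction, in kcal/mol: 55.5 in electronic energy, 51.1 with zero-point energy, 50.4 as an enthalpy, 52.4 as a free energy (harmonic, 1 atm), 52.0 as a free energy (low modes after Grimme, 1 M).

Moving the standard state from 1 atm to 1 M leaves both free-energy barriers as they are: in each reaction one species goes in and one saddle point comes out. The low modes' treatment after Grimme moves the first reaction's barrier by about -0.1 and the second's by about -0.4 kcal/mol in the last step, apart from the standard state.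

In electronic energy the two barriers lie within 1.0 kcal/mol of each other; in free energy (low modes after Grimme, 1 M) the first reaction's is the higher by 1.9 kcal/mol. Step by step, the first reaction's barrier less the second's changes by +2.6 with zero-point energy, by +0.5 on the way to enthalpy, by -1.4 on the way to free energy and by +0.4 kcal/mol in the last step: together +2.1 kcal/mol, from -0.2 kcal/mol in electronic energy to +1.9 kcal/mol in free energy (low modes after Grimme, 1 M); a plus raises the first reaction's barrier against the second's. Of the four steps zero-point energy moves the gap most; in 74 of every 100 pairs of this kind (a hydrogen at the changing bonds in one reaction alone; both from one molecule to one) chosen as this one is, computed alike, in which one step leads at all, the same step leads; the parts of zero-point energy and of the step to free energy have opposite signs. Zero-point energy shifts the second reaction's barrier by -4.4 and the first reaction's by -1.8 kcal/mol; the lower of the two steps is the second reaction's.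

C9-H9 sits on the end carbon of the second reaction's chain, the carbon that also holds O1.

As drawn, the first reaction starts with seven bonds to hydrogen, the second with nine. Above 2,500 cm-1 the first reaction has seven modes in the reactant and seven at the saddle point, the second nine and seven; in both the first count equals the number of bonds to hydrogen atoms; C9-H9 and O1-H1, the two bonds to hydrogen that break in the second reaction, stand beside two such modes that are missing at its saddle point; the first reaction has no bond to hydrogen that breaks and keeps every such mode. Of the two zero-point steps the modes above 2,500 cm-1 give -0.2 in the first reaction and -9.5 kcal/mol in the second, the lower in the second reaction; all other modes together give -1.6 in the first and +5.1 kcal/mol in the second. In this pair, as in 79 of 100 of its kind, the lower zero-point step is that of the reaction with a hydrogen among the atoms whose bonds form or break; here every pair of the kind is counted, whichever step leads, and only the two zero-point steps are compared. The modes above 2,500 cm-1 are the stretches of the bonds to hydrogen; in the second reaction the two bonds to hydrogen that break have no such stretch at the saddle point, and these stretches' zero-point energy comes off the barrier; the modes above 2,500 cm-1 put 9.3 kcal/mol between the two zero-point steps, and all other modes together close 6.7 kcal/mol of that gap again.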